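I start with the drawing: `Fc1ccc(/[N:1]=[CH:2]\c2nc(oc2)SC)cc1.O=[C:5]([C@@H]1CCC[N:9]1[C:7]1=[CH:10]COCC1)[OH:3]>>Fc1ccc([NH:1][C@@H:2]([C@H:10]2COCC/[C:7]2=[N+:9]2/[C@H]([C:5]([O-:3])=O)CCC2)c2coc(n2)SC)cc1`. C2 carries an oxazole ring with a methylthio group on it. C2 is double-bonded to N1, and N1 carries a fluorophenyl ring. On the other partner C10 is double-bonded to C7 and carries one hydrogen. C7 carries N9, the nitrogen of the proline ring. The double bond of the enamine lies in a six-membered ring that holds one oxygen. C5 is the carbon of the carboxylic acid, and O3 bears H3.

Now the bonds. Two bonds form, C2-C10 and N1-H3, and H3-O3 breaks. C7-C10 turns into a single bond, N9-C7 turns into a double bond, and C2-N1 becomes a single bond. In the product N9 bears a positive charge and O3 a negative one. In kind, the step is an addition of a proline enamine to an imine.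

What would the structures alone suggest? The forecaster pictured C10 attacking C2 with the acid passing H3 to N1. The forecaster reasoned that this transfer inside a cyclic arrangement should spare N1 a build-up of separated charge in the gas phase. The forecaster thought the oxazole ring should make C2 more electrophilic. The forecaster argued that contact between two partners of this size should offset much of the intrinsic barrier. The forecaster judged the trade of a carbon-nitrogen pi bond for a carbon-carbon sigma bond and a nitrogen-hydrogen bond to be clearly favourable. The forecaster thought the separated charges of the product would be costly in the gas phase. The forecaster reasoned that the carboxylate next to the iminium should soften that cost.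

I turn to the height of the saddle point. Values are gas-phase electronic energy, counted from the isolated molecules, if nothing else is said. OrbMol v2 (a neural network potential) provided the coordinates and energies. The calculation returns a barrier of 4.3 kcal/mol above the separate molecules, in electronic energy. The blind forecast of 4.0 kcal/mol for the barrier in electronic energy above the separate molecules proved 0.3 kcal/mol too low. One initial conformer stands behind the barrier.

That is bare electronic energy, and I go on to the next kind. In the treatment of low modes after Grimme, each vibration's entropy lies between that of a harmonic oscillator and that of a free rotor, the softer vibrations sitting nearer the rotor, and zero-point energy and enthalpy stay harmonic. My next number is a barrier of 21.7 kcal/mol above the separate molecules, in free energy (1 atm, 298 K, low modes treated after Grimme). Free energy instead of electronic energy raises the barrier from the separate molecules by 17.4 kcal/mol.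

Next I ask from where the barrier is counted. The electronic barrier is 15.3 kcal/mol higher from the complex of the two partners than from the separated molecules. The same saddle point carries a barrier of 19.6 kcal/mol above the two partners' complex, in electronic energy. Beside it I put a barrier of 20.9 kcal/mol above the two partners' complex, in free energy.

Last, the product side. This step has a reaction energy that comes to -12.4 kcal/mol between the separate, relaxed molecules of the two sides, in electronic energy. The blind forecast of -12.0 kcal/mol for the reaction energy in electronic energy between the isolated, relaxed molecules of the two sides proved 0.4 kcal/mol too high. I add a reaction energy that comes to 2.8 kcal/mol between the path's two minima (from the complex, not from the isolated molecules), in electronic energy. The potential was fitted to ωB97M-V with def2-TZVPD. The energy of the saddle point was lowered by three tenths of a kcal/mol, to agree with DFT on steps of this kind. Zero-point energy is not part of the electronic energies, while a hydrogen moves in this step.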